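How high is the barrier of this step, and how much can you read from the drawing before you reach that answer? Begin with the picture: `C=C(C)[C@@H]1C[C:1](=[O:4])c2cc(Cl)ccc2N1C(=O)OC.[IrH+:3]<-1<-2<-3<-45(<-[cH]6[cH]4[cH]1[cH-]3[cH]62)<-[NH2:5]CC[N:7]5S(=O)(C)=O>>C=C(C)[C@@H]1C[C@H:1]([OH:4])c2cc(Cl)ccc2N1C(=O)OC.[Ir+:3]<-1<-2<-3<-45([N:7](CC[NH:5]5)S(=O)(=O)C)<-[cH-]5[cH]4[cH]3[cH]1[cH]52`

Both energies and geometries are those of OrbMol v2 (a neural network potential).

Now read the left partner. You see a ketone, C1-O4, in a six-membered ring that is fused to a benzene ring bearing chlorine. The ring nitrogen carries a methyl carbamate, and the carbon beside it carries an isopropenyl group. The right partner holds H3 on Ir3 and H5 on N5.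

What kind of step is this? As drawn, the step is a transfer of two hydrogens, one from iridium and one from nitrogen, to a carbonyl group.

What sits on the metal? At the start Ir3 bears cyclopentadienyl and a mesylated ethylenediamine. And the overall charge? The charges drawn on the metal and on its ring cancel, and the complex is neutral. Which atoms change partners? As the drawing has it, C1-H3 and O4-H5 form while Ir3-H3 and N5-H5 break. In the end drawing, the ketone has become a secondary alcohol. The two drawn molecules form a single complex at the start and at the end.

What does the drawing leave open? Two questions remain. How do the partners lie against each other? In the arrangement computed, the aromatic ring on C1 points away from the ring ligand of Ir3. How far has each hydrogen travelled at the saddle point? The hydride still bridges metal and carbon at the transition state, nearer to carbon, while the proton is on the move.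

Follow the departing hydrogens first. Ir3-H3 passes from 1.59 Å in the reactant form to 1.98 Å at the transition state. In the reactant form N5-H5 is 1.02 Å, at the saddle point 1.14 Å. Now take the arriving ones. C1-H3 is 1.21 Å at the saddle and 1.10 Å in the product form. In the product form O4-H5 is 0.98 Å. The saddle-point length of O4-H5 is left out, as the method fixes it less well. The frame around them moves as well. O4-C1 goes from 1.22 Å through 1.32 Å at the saddle to 1.40 Å. In the reactant form Ir3-N5 is 2.15 Å, at the saddle point 2.10 Å, in the product form 1.99 Å. In the reactant form Ir3-N7 is 2.08 Å, at the transition state 2.02 Å, in the product form 1.97 Å. The angle N5-H5-O4 measures 166° in the transition structure.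

Turn now to the energies. OrbMol v2 approximates ωB97M-V/def2-TZVPD; a small network trained at this level on similar steps corrected the electronic energies. Electronic energies contain no zero-point energy, while a hydrogen moves in this step. Numbers mean gas-phase electronic energy, counted from the first minimum.

The answer to the opening question is a 25.9 kcal/mol barrier. The barrier starts from a single arrangement and conformer of the partners, and a lower one is not ruled out. The step ends 12.6 kcal/mol above its start, and that leaves 13.3 kcal/mol for the reverse step. The remaining steps of the cycle were not calculated.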